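`C1[O:2][C@H:3]1[C:7]#[CH:8]`

An epoxide stands at the start: a three-membered ring of O2, C3 and a methylene carbon. C3 carries one hydrogen and an ethynyl group, whose inner carbon is C7 and whose terminal carbon, bearing one hydrogen, is C8. C7 carries no hydrogen and is bonded only to C3 and C8. O2 is bonded to C3 and to the methylene carbon, and C8 lies three bonds from it along the chain through C3 and C7. The reaction is `C1[O:2][C@H:3]1[C:7]#[CH:8]>>C1[O:2][CH:8]=[C:7]=[CH:3]1`. Reactant and product are isomers, and neither side shows a formal charge. The methylene carbon stays bonded to O2 and to C3 on both sides of the arrow. Comparing the two sides, one bond breaks and one forms: C3-O2 breaks and C8-O2 forms. C8-C7 is drawn as a triple bond on the left and as a double bond on the right, and C7-C3 is drawn single on the left and double on the right. The product `[C:7]1=[CH:3]C[O:2][CH:8]=1` is a five-membered ring of O2, C8, C7, C3 and the methylene carbon, with two cumulated double bonds meeting at C7.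

From the structures, the forecaster reasoned that O2 would have to travel from one end of a three-carbon unit to the other across a linear alkyne. It judged that the orbital overlap for one smooth transfer would be poor in so small a bicyclic arrangement, and it expected a high barrier. The forecaster expected C3-O2 to stretch and essentially break first. It pictured a propargyl-like fragment stabilised by the adjacent alkyne, with an alkoxide-type oxygen still attached. O2 would then swing onto C8 and the ring would close, so the path should run in two recognisable stages. A five-membered ring holding a cumulated diene should be severely bent. The forecaster reasoned that this cost would outweigh the relief of opening the epoxide. The step should then be uphill, and its transition state should be late.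

The calculation now takes over from the structures. The level is B3LYP-D3(BJ)/def2-SVP in the gas phase and the energies are given in electronic energy, unless something else is named; a barrier is counted from the minimum at the reactant end of the path. The charges are IAO charges and the bond orders are of Wiberg's kind, in the IAO basis. Two distances deserve attention along the whole path, those from O2 to its old partner C3 and to its new partner C8. 4% into the stretch of the path in which the bonds change, the electronic energy at B3LYP-D3(BJ)/def2-SVP in the gas phase stands at 46.2 kcal/mol above the minimum at the reactant end of the path; C8-O2 is 2.33 Å long (bond order 0.06), C3-O2 is 1.57 Å long (0.83).

The next place to look is the top of the climb. Where does the transition state lie? The transition state comes at 52% of the stretch of the path in which the bonds change. The blind forecast that the transition state would be late does not hold: judged by how far the bond changes have come, the transition state is central.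

How high does this saddle point stand? The calculation gives a barrier in electronic energy above the minimum at the reactant end of the path at B3LYP-D3(BJ)/def2-SVP in the gas phase that comes to 65.7 kcal/mol. Beside it stands a barrier in electronic energy above the minimum at the reactant end of the path at ωB97M-V/def2-TZVP//B3LYP-D3(BJ)/def2-SVP in the gas phase that comes to 66.8 kcal/mol. On the height, the blind forecast of 48.0 kcal/mol for the barrier in electronic energy above the minimum at the reactant end of the path at B3LYP-D3(BJ)/def2-SVP in the gas phase came out 17.7 kcal/mol too low.

Do the two carbon-oxygen bonds change together or one after the other? C3-O2 is half changed at 44% of the stretch of the path in which the bonds change, and C8-O2 is half changed at 67% of that stretch. At the transition state, C8-O2 is less advanced than C3-O2. Concerning the sequence, the blind forecast that C3-O2 would change before C8-O2 along the path holds: along the path C3-O2 changes before C8-O2. The forecast that the path would run in two stages does not hold: the path has a single stage.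

Beyond the saddle point, the same two distances from O2 are again the thing to look at. 74% into the stretch of the path in which the bonds change, the electronic energy at B3LYP-D3(BJ)/def2-SVP in the gas phase stands at 60.5 kcal/mol above the minimum at the reactant end of the path; C8-O2 is 1.70 Å long (bond order 0.73), C3-O2 is 2.01 Å long (0.19). At 74% of that stretch the path is not yet at its end: the energy there lies 50.0 kcal/mol above the minimum at the product end of the path. The step has a reaction energy in electronic energy between the minima at the two ends of the path at B3LYP-D3(BJ)/def2-SVP in the gas phase that comes to 10.5 kcal/mol.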